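`C[C:1](=[CH:7][CH-:9][N+:8](C1CCC1)=[CH2:6])[CH3:5]>>C[C:1](/[CH:7]=[CH:9]\[N:8](C1CCC1)[CH3:6])=[CH2:5]`

`C[C:1](=[CH:7][CH-:9][N+:8](c1ccc([N+](=O)[O-])cc1)=[CH2:6])[CH3:5]>>C[C:1](/[CH:7]=[CH:9]\[N:8](c1ccc([N+](=O)[O-])cc1)[CH3:6])=[CH2:5]`

One class holds both reactions shown: taken from left to right as drawn, either one is a [1,6] shift of hydrogen from a methyl group, cis to the dipole on the far carbon of the vinyl group, to the methylene end of a vinyl azomethine ylide, giving an N-methyl-1-aminodiene.

In both reactions the same named atoms take part, and the same bonds change. On the left-hand side, N8 carries a formal positive charge and a double bond to the methylene carbon C6, and its neighbour C9 carries a formal negative charge. C9 is joined to C7, C7 is doubly bonded to C1, and C1 bears two methyl groups, one of which is C5, the carbon that holds H5. On the right-hand side, both formal charges are gone and N8 is a neutral nitrogen with three single bonds. C6 is now a methyl carbon on N8 and holds the former H5, and C5 is a methylene end of the diene. H5-C6 is the new bond, and H5-C5 is lost. C5-C1 rises to a double bond, and C7-C9 rises to a double bond. C1-C7 drops to a single bond, and N8-C6 drops to a single bond.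

The one group that is changed stands on N8. The cyclobutyl member has a four-membered carbon ring there, joined through one ring carbon. The 4-nitrophenyl member has a benzene ring there, with a nitro group on the ring carbon opposite the one bonded to N8. On both sides of each reaction this group sits directly on N8, an atom whose bond to C6 changes. It stands next to C6 and C9, and further off from C7, C1 and C5.

Neither the kind of energy nor the level changes: each number is an electronic reaction energy at B3LYP-D3(BJ)/def2-SVP; the structures of reactants and products were optimised once, in the gas phase, and both media use them; both reaction energies are defined alike: the difference between the reactant and the product, each at its lowest located minimum, with the left-hand side subtracted; lower means further towards the negative; at 1.0 kcal/mol or less apart, two reaction energies are too close to call.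

The cyclobutyl member's reaction energy in the gas phase amounts to -18.9 kcal/mol, the 4-nitrophenyl member's to -28.4 kcal/mol; the difference comes to 9.5 kcal/mol, and the lower value belongs to the 4-nitrophenyl member.

In a conductor-like polarizable continuum model of acetonitrile the cyclobutyl member shows a reaction energy of -18.1 kcal/mol, the 4-nitrophenyl member one of -29.7 kcal/mol: the 4-nitrophenyl member is lower in reaction energy by 11.6 kcal/mol.

Subtracting the cyclobutyl member's reaction energy from the 4-nitrophenyl member's gives the energy of a formal exchange: the 4-nitrophenyl member's reaction forwards, the cyclobutyl member's backwards.

The cyclobutyl member's reaction energy shifts by +0.8 kcal/mol between the gas phase and the conductor-like model of acetonitrile; the 4-nitrophenyl member's shifts by -1.3 kcal/mol; with its sign, the difference is -9.5 kcal/mol before and -11.6 kcal/mol after the change, 2.1 kcal/mol apart.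

The count for this class covers 58 pairs built from 63 reactions: this change of medium shifts a reaction energy by 0.8 kcal/mol and the difference within a pair by 1.3 kcal/mol, median sizes; in eight pairs out of ten the difference changes by at most 2.0 kcal/mol; 51 pairs can be ranked in the gas phase, and in the conductor-like model of acetonitrile the ranking is unchanged in 51, reversed in none and lost, as too close, in none; this pair was itself counted for the class.

In the case of one more pair from this class, the difference in the gas phase is kept as the estimate in the conductor-like model of acetonitrile, with 2.0 kcal/mol either way covering eight cases out of ten; in 51 of the 51 ranked pairs the lower member stays the same; single reaction energies are shifted no more than differences in this class: 0.8 kcal/mol against 1.3 kcal/mol in the median; agreement between the two settings is counted; the accuracy of the continuum model is a separate matter.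

The rule, applied to this pair, misses by 2.1 kcal/mol, outside the 2.0 kcal/mol allowed; and the 4-nitrophenyl member keeps the lower reaction energy from the gas phase to the conductor-like model of acetonitrile.

How often such an estimate holds was counted on some computed cases of the class; for further cases it may hold less often.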